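`[c:2]1c(c(=O)c(NC)ccc1)N(C(C(=O)OCC)=O)C[CH:9]=[CH2:4]`

What does it take for the radical carbon C2 to bond to the terminal alkene carbon C4? Take a careful look at the step: `[c:2]1c(c(=O)c(NC)ccc1)N(C(C(=O)OCC)=O)C[CH:9]=[CH2:4]>>c1(=O)c(NC)ccc[c:2]2[CH2:4][CH:9]CN(c12)C(C(OCC)=O)=O`. This is a six-membered ring closure by an aryl radical on an allyl group.

Now read the drawing with me. Which groups sit near the reacting atoms? C2 belongs to a seven-membered carbon ring. Its neighbour in that ring bears the nitrogen, the next ring carbon is a carbonyl, and the one after that carries the methylamino group. The nitrogen also holds the allyl group and an acyl chain with two carbonyl groups, capped by an ethyl ester.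

Which bonds change? C4-C2 forms, and C4-C9 turns into a single bond. In the product, C9 bears the unpaired electron and sits inside the new ring.

So what should you ask of the geometry? Begin with the alkene bond in the reactant: you have a C4-C9 distance of 1.32 Å at the reactant end. Now the transition state: how close have the two carbons come, and how long is the alkene bond there? The computation gives C4-C2 at 2.33 Å at the transition state, beside C4-C9 of length 1.34 Å in the transition state. And the product? There you find a C4-C2 length of 1.52 Å at the path's end, with C4-C9 at 1.49 Å at the product end of the path.

How high is the climb, then? For the energies, gas-phase free energy (298 K and 1 atm, Grimme's treatment of low modes) is meant, measured from the reactant-side minimum. Both geometries and energies were computed with the neural network potential OrbMol v2. The calculation gives this closure a barrier of 4.7 kcal/mol. And how do the two sides compare? For the whole step, you get a -33.1 kcal/mol reaction energy, between the path's two minima. The path began from a single initial conformer. The potential approximates ωB97M-V in def2-TZVPD.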